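`CCC(C)(C)[CH:7]=[O+:9][BH3-:4]`

I start with what is drawn. B4 sits on O9 and carries three hydrogens, H4 among them. O9 is double-bonded to C7, and C7 carries one hydrogen and a quaternary carbon with two methyl groups and an ethyl group. O9 bears a formal plus charge and B4 a formal minus. I write the step down: `CCC(C)(C)[CH:7]=[O+:9][BH3-:4]>>CCC(C)(C)[CH2:7][O:9][BH2:4]`.

As drawn, from left to right, this step is a hydride shift from boron to carbon in the Lewis adduct of a borane and a carbonyl compound.

So H4-C7 forms and B4-H4 breaks. C7-O9 drops to a single bond, and both formal charges are gone on the right.

How hard should this be? The forecaster reasoned that boron on O9 would make C7 very electrophilic. The forecaster pictured H4 pivoting from boron to carbon with little reorganization. The forecaster argued that the barrier should be low, on the mistaken premise that H4 would already lie within bonding distance of C7, when in the adduct it is nearby but well beyond a bond's length from that carbon. The quaternary carbon should raise the barrier slightly. The alkyl groups should temper the electrophilicity of C7 a little. As for the overall energy, the forecaster reasoned that trading a dative oxygen-boron bond and a carbon-oxygen pi bond for a covalent boron-oxygen bond and a carbon-hydrogen bond would be very favorable. Losing the formal charges should help too.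

Now I need a number, and here the level is ωB97M-V/def2-TZVP//B3LYP-D3(BJ)/def2-SVP in the gas phase, energies are told in electronic energy and a barrier is measured from the reactant at its lowest located minimum, save where something else is named. The calculation finds a barrier of 13.9 kcal/mol at ωB97M-V/def2-TZVP//B3LYP-D3(BJ)/def2-SVP in the gas phase, in electronic energy, above the reactant at its lowest located minimum. On the height of that climb, the blind forecast of 7.0 kcal/mol for the barrier in electronic energy above the reactant at its lowest located minimum at ωB97M-V/def2-TZVP//B3LYP-D3(BJ)/def2-SVP in the gas phase proved 6.9 kcal/mol too low.

I move on to the other kinds of energy. With zero-point energy I note a barrier of 13.0 kcal/mol at ωB97M-V/def2-TZVP//B3LYP-D3(BJ)/def2-SVP in the gas phase, in electronic energy with zero-point energy, above the reactant at its lowest located minimum.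

The enthalpy of activation is the enthalpy difference between the saddle point and the reactant, which is the electronic energy difference plus the zero-point and thermal energy terms.

For that quantity I have a barrier of 12.6 kcal/mol at ωB97M-V/def2-TZVP//B3LYP-D3(BJ)/def2-SVP in the gas phase, in enthalpy, above the reactant at its lowest located minimum. Free energy comes next, with a barrier of 13.6 kcal/mol at ωB97M-V/def2-TZVP//B3LYP-D3(BJ)/def2-SVP in the gas phase, in free energy (harmonic, 1 atm), above the reactant at its lowest located minimum. I treat the low modes differently, switch the standard state and write a barrier of 13.4 kcal/mol at ωB97M-V/def2-TZVP//B3LYP-D3(BJ)/def2-SVP in the gas phase, in free energy (low modes after Grimme, 1 M), above the reactant at its lowest located minimum.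

Now I keep the geometries and change the method. On the geometries optimised at B3LYP-D3(BJ)/def2-SVP, the saddle point's and those of the minima on both sides, the barrier in electronic energy above the reactant at its lowest located minimum in the gas phase comes to 15.4 kcal/mol at B3LYP-D3(BJ)/def2-SVP, 14.8 kcal/mol at B3LYP-D3(BJ)/6-31G(d), 14.2 kcal/mol at M06-2X/6-31G(d), 14.0 kcal/mol at ωB97X-D/6-311+G(d,p) and 13.9 kcal/mol at ωB97M-V/def2-TZVP. I compare one of them against the geometry's own method. With B3LYP-D3(BJ)/def2-SVP as the reference, M06-2X/6-31G(d)//B3LYP-D3(BJ)/def2-SVP gives a barrier, counted from the reactant at its lowest located minimum, that is 1.2 kcal/mol lower, in electronic energy in the gas phase.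

The surroundings remain. The barrier, counted from the reactant at its lowest located minimum, rises by 3.8 kcal/mol on the way from the gas phase into the SMD (solvation model based on density) continuum model of acetonitrile, at B3LYP-D3(BJ)/def2-SVP, in electronic energy. Then I change the solvent. The barrier, counted from the reactant at its lowest located minimum, rises by 1.8 kcal/mol on the way from the gas phase into the SMD (solvation model based on density) continuum model of toluene, at B3LYP-D3(BJ)/def2-SVP, in electronic energy.

Where does the step lead? The blind forecast of -36.0 kcal/mol for the reaction energy in electronic energy between the reactant and the product, each at its lowest located minimum at ωB97M-V/def2-TZVP//B3LYP-D3(BJ)/def2-SVP in the gas phase proved 1.0 kcal/mol too high, which counts as a hit. The path ends with a -35.7 kcal/mol reaction energy at ωB97M-V/def2-TZVP//B3LYP-D3(BJ)/def2-SVP in the gas phase, in electronic energy, between the minima at the two ends of the path.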